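Notes to self on the ylide plus alkyne series. Start from the drawing of the hydrogen member: `C[N+:4](=[CH2:3])[CH2-:7].CS[C:8]#[C:1]C>>CS[C:8]1=[C:1](C)[CH2:3][N:4](C)[CH2:7]1`. The left partner, `[CH2:3]=[N+:4]([CH2-:7])C`, has N4 in the middle with a methyl group on it and the formal plus charge. C3 is joined to N4 by the drawn double bond, and C7 is a methylene end with the formal minus charge. In this member C3 carries only hydrogen. The right partner, `C[C:1]#[C:8]SC`, has a methylthio group on C8 and a methyl group on C1, with a triple bond between those two carbons. That partner stays the same across the whole series.

What has to happen, as drawn: C3-C1 forms and C7-C8 forms, giving `CS[C:8]1=[C:1](C)[CH2:3][N:4](C)[CH2:7]1`. Its ring has five atoms: C3, N4, C7, C8 and C1. C3-N4 drops to a single bond in the drawing, and C1-C8 goes from triple to double. In the product the ring keeps the methylthio group on C8 and the methyl group on C1, and the group on C3 stands next to C1.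

The one thing that varies is the group on C3, directly on a carbon that takes a new bond. C7 stays a bare methylene end in every member. Methyl gives `[CH2-:7]/[N+:4](C)=[CH:3]/C` and ethyl gives `[CH2-:7]/[N+:4](C)=[CH:3]/CC`: in both, a saturated carbon is attached to C3. Vinyl gives `C=C/[CH:3]=[N+:4](/[CH2-:7])C` and acetyl gives `[CH2-:7]/[N+:4](C)=[CH:3]/[C:6](C)=O`: in both, the group on C3 carries a double bond of its own, carbon to carbon in vinyl and carbon to oxygen in acetyl. In acetyl the carbon attached to C3 is C6, the carbonyl carbon. So, as drawn, there are three groups: hydrogen alone, the two saturated groups, and the two groups with a double bond next to the drawn C3-N4 double bond.

In the calculation, the reacting atoms form a ring of five atoms at the transition state for hydrogen, methyl, ethyl and vinyl. The acetyl member's transition state is s-cis: the oxygen of the non-reacting carbonyl group on C3 stands on the same side of its bond to C3 as the double bond C3-N4.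

Now the forecast made from the structures alone. The forecaster reasoned that a group spreading the charge of the dipole would stabilize the reactant and raise the barrier. It reasoned that added size at C3 would raise the barrier too, since C3 would become tetrahedral while bonding to the methyl-bearing C1. With neither effect present, hydrogen should have the lowest barrier. Methyl should come next, with ethyl expected just above it as the larger group. Vinyl was expected clearly above those two because conjugation would spread the charge. The forecaster argued that acetyl would be highest because charge would be delocalized onto oxygen and the dipole would lose donor strength toward the alkyne.

Time for energies, and the convention comes along with them: unless something else is named, barriers are counted from the separated molecules and given in electronic energy, in the gas phase, at ωB97M-V/def2-TZVP//B3LYP-D3(BJ)/def2-SVP.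

The blind forecast that the barriers would rise in the order the hydrogen member, the methyl member, the ethyl member, the vinyl member and the acetyl member does not hold: in rising order of the barrier in electronic energy above the separated molecules at ωB97M-V/def2-TZVP//B3LYP-D3(BJ)/def2-SVP in the gas phase: the ethyl member, -3.6 kcal/mol, and the methyl member, -3.2 kcal/mol, about the same; the hydrogen member, -1.5 kcal/mol, and the vinyl member, -1.4 kcal/mol, about the same; the acetyl member, 3.5 kcal/mol.

The five barriers span a range of 7.1 kcal/mol between the lowest and the highest value of the barrier in electronic energy above the separated molecules at ωB97M-V/def2-TZVP//B3LYP-D3(BJ)/def2-SVP in the gas phase in the series.

Next quantity: where the products lie relative to the starting molecules. In rising order of the reaction energy in electronic energy between the separate, relaxed molecules of the two sides at ωB97M-V/def2-TZVP//B3LYP-D3(BJ)/def2-SVP in the gas phase: the ethyl member, -93.0 kcal/mol; the methyl member, -91.9 kcal/mol; the hydrogen member, -87.1 kcal/mol; the vinyl member, -83.6 kcal/mol; the acetyl member, -75.4 kcal/mol.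

Does the reaction energy go along with the barrier here?

Among the five members, in every pair that differs in both, the lower barrier in electronic energy above the separated molecules at ωB97M-V/def2-TZVP//B3LYP-D3(BJ)/def2-SVP in the gas phase goes with the lower reaction energy between the separate, relaxed molecules of the two sides.

Now the geometry at the transition state, starting with C3-C1, the bond at the carbon that bears the varied group. In rising order of the length of C3-C1 at the transition state: the hydrogen member, 2.50 Å, and the acetyl member, 2.51 Å, about the same; the vinyl member, 2.56 Å, and the methyl member, 2.58 Å, and the ethyl member, 2.59 Å, about the same.

Does this distance go along with the barrier?

Among the five members, in every pair that differs in both, the lower barrier in electronic energy above the separated molecules at ωB97M-V/def2-TZVP//B3LYP-D3(BJ)/def2-SVP in the gas phase goes with the longer C3-C1 distance at the transition state; in three further pairs the barrier differs though that distance does not.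

Next comes the other forming bond, C7-C8, at the methylene end. In rising order of the length of C7-C8 at the transition state: the acetyl member, 2.30 Å; the vinyl member, 2.39 Å; the methyl member, 2.59 Å, and the ethyl member, 2.60 Å, and the hydrogen member, 2.60 Å, about the same.

And does this distance go along with the barrier?

Among the five members, in every pair that differs in both, the lower barrier in electronic energy above the separated molecules at ωB97M-V/def2-TZVP//B3LYP-D3(BJ)/def2-SVP in the gas phase goes with the longer C7-C8 distance at the transition state; in two further pairs the barrier differs though that distance does not.

Now each member's own pair of distances. The hydrogen member has its pair: C3-C1 at the transition state of the hydrogen member, 2.50 Å, is shorter than C7-C8, 2.60 Å. For the two saturated groups, C3-C1 at the transition state of the methyl member, 2.58 Å, and C7-C8, 2.59 Å, are about the same, and C3-C1 at the transition state of the ethyl member, 2.59 Å, and C7-C8, 2.60 Å, are about the same. The two members whose group on C3 carries a double bond come next: C7-C8 at the transition state of the vinyl member, 2.39 Å, is shorter than C3-C1, 2.56 Å, and C3-C1 at the transition state of the acetyl member, 2.51 Å, is longer than C7-C8, 2.30 Å.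

How far have the bonds come at this point? First the definition: by bond order is meant the Wiberg bond order in the IAO basis, at B3LYP-D3(BJ)/def2-SVP. For the whole series, the transition state is early in all five members.

Member by member, then, with the synchronicity as the number for how evenly the two forming bonds change. On average the two forming bonds stand at 16% of their change in bond order at the transition state of the hydrogen member, and C3-C1 and C7-C8 are about equally far along at the transition state of the hydrogen member. The same member comes with a synchronicity of 0.91 at the transition state of the hydrogen member.

Methyl and ethyl next. On average the two forming bonds stand at 14% of their change in bond order at the transition state of the methyl member, and C3-C1 and C7-C8 are about equally far along at the transition state of the methyl member. On average the two forming bonds stand at 14% of their change in bond order at the transition state of the ethyl member, and C3-C1 and C7-C8 are about equally far along at the transition state of the ethyl member. Their synchronicities are a synchronicity of 0.95 at the transition state of the methyl member and a synchronicity of 0.95 at the transition state of the ethyl member.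

Then vinyl and acetyl. On average the two forming bonds stand at 20% of their change in bond order at the transition state of the vinyl member, and at the transition state of the vinyl member, C7-C8 and C3-C1 are about equally far along. On average the two forming bonds stand at 24% of their change in bond order at the transition state of the acetyl member. For these two the calculation has a synchronicity of 0.89 at the transition state of the vinyl member and a synchronicity of 0.88 at the transition state of the acetyl member.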